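`[N-:1]=[N+:6]=[O:8].C1CC[C:3](C2OCCO2)=[CH:9]C1`

Question: what does exchanging the 1,3-dioxolan-2-yl group on C3 for a cyanomethyl group do to the barrier when nitrous oxide adds across the ring double bond of a cyclohexene?

Answer: the reaction as drawn for the 1,3-dioxolan-2-yl member is `[N-:1]=[N+:6]=[O:8].C1CC[C:3](C2OCCO2)=[CH:9]C1>>C1CC[C@:3]2(C3OCCO3)[N:1]=[N:6][O:8][C@@H:9]2C1`, and for the cyanomethyl member it is `[N-:1]=[N+:6]=[O:8].N#CC[C:3]1=[CH:9]CCCC1>>N#CC[C@:3]12CCCC[C@H:9]1[O:8][N:6]=[N:1]2`. The varied group sits on C3, an atom that gains a bond, and in each member it is joined to C3 through a saturated carbon. Its neighbour C9, the other end of the double bond, carries a hydrogen. The two members differ in nothing else. Two new bonds form, N1-C3 and O8-C9, and C9-C3 and N6-O8 each drop to a single bond. A ring of five atoms closes: N1, N6, O8, C9 and C3.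

The forecaster reasoned that neither group would conjugate with the double bond. Each was expected to pull density from the alkene by induction, the cyano group perhaps slightly more. The forecaster expected the branched dioxolanyl group to press on the incoming nitrous oxide as C3 pyramidalized, and it expected the slender cyanomethyl arm to press less. The forecaster judged that this relief would outweigh the stronger pull of the cyano group. The forecaster concluded that the cyanomethyl member would have the lower barrier, and it guessed the size of the gap as well.

Unless something else is named, an energy here is an electronic energy at ωB97M-V/def2-TZVP on geometries from B3LYP-D3(BJ)/def2-SVP in the gas phase and a barrier is counted from the separated molecules. On the direction of the effect, the blind forecast that the cyanomethyl member would have the lower barrier does not hold: the barrier in electronic energy above the separated molecules at ωB97M-V/def2-TZVP//B3LYP-D3(BJ)/def2-SVP in the gas phase for the cyanomethyl member, 30.4 kcal/mol, is higher than that for the 1,3-dioxolan-2-yl member, 29.1 kcal/mol. The blind forecast of 1.2 kcal/mol for the gap by which the cyanomethyl member would lie below the other, both barriers taken in electronic energy above the separated molecules at ωB97M-V/def2-TZVP//B3LYP-D3(BJ)/def2-SVP in the gas phase, came out 2.5 kcal/mol too large. Going from the cyanomethyl group to the 1,3-dioxolan-2-yl group on C3, the barrier in electronic energy above the separated molecules at ωB97M-V/def2-TZVP//B3LYP-D3(BJ)/def2-SVP in the gas phase of the 1,3-dioxolan-2-yl member lies 1.3 kcal/mol below that of the cyanomethyl member.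

Next come the two transition states, each with N1, N6, O8, C9 and C3 in a ring of five atoms. The varied group stands on C3, and the bond to ask about next is N1-C3, then O8-C9. The bond orders are of Wiberg's kind, in the IAO basis, at B3LYP-D3(BJ)/def2-SVP. For these two bonds and for how evenly they change, the two members are about the same in the mean share of their change in bond order that the two forming bonds have made, the share of its change in bond order that O8-C9 has made, the share of its change in bond order that N1-C3 has made and the synchronicity, all at the transition state. As for the place of the saddle point on the path, the transition state is central in both members. Turning to the end of the step, the reaction energy in electronic energy between the separate, relaxed molecules of the two sides at ωB97M-V/def2-TZVP//B3LYP-D3(BJ)/def2-SVP in the gas phase for the cyanomethyl member, -11.7 kcal/mol, is higher than that for the 1,3-dioxolan-2-yl member, -13.6 kcal/mol. Finally, for the level of the geometries themselves, the barrier in electronic energy above the separated molecules at B3LYP-D3(BJ)/def2-SVP in the gas phase for the cyanomethyl member, 24.7 kcal/mol, and that for the 1,3-dioxolan-2-yl member, 24.1 kcal/mol, are about the same.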